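Faced with `C=[C:8](O/[CH:7]=[C:5](\C)O)[CH:1]=O>>C=[C:8]1O[C@@H:7]1[C@@:5](C)(O)[CH:1]=O`, the forecaster thought of a formyl group on the move. C1 should leave C8 for C5, and C8 should close onto C7 in the same event.

What has to change can be read off the drawings. In the reactant C8 bears the methylene, the formyl carbon and the ether oxygen, and that oxygen links it to C7. C7 is double-bonded to C5, and C5 bears the methyl and hydroxyl groups. C8-C1 breaks, C5-C1 forms, C8-C7 forms, and C5-C7 drops to a single bond. The product has a three-membered ring made of C8, the oxygen and C7, with the methylene outside that ring. C5 now carries the methyl group, the hydroxyl group, C7 and the formyl carbon.

What should such a shift cost? The forecaster reasoned that the chain from C8 through the oxygen to C7 and C5 would be loosely held. It expected the migrating carbon to pass over this framework with little orbital help. The transition state should then be a tight and poorly conjugated arrangement. The forecaster mistakenly thought that the hydroxyl on C5 should make that carbon eager to receive the formyl carbon, though an enol's hydroxyl activates the far carbon, here C7, towards an electrophile. On that view, the methyl on C5 should help a little by weak donation. The forecaster judged that these groups would merely modulate the cost. It also reasoned that the ring in the product would leave the reaction little energetic reward.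

What should the transition state look like? The forecaster pictured C8-C1 as stretched yet still unsevered. It reasoned that C5-C1 would be the longer of the two, since the migrating carbon would move between two partially bonded partners. The old bond should be partly broken and the new one partly made. The ring closure should also be partway along. The forecaster concluded that the transition state would sit centrally between reactant and product.

The first question for the calculation is the height of the step. Barriers are counted from the minimum at the reactant end of the path; unless something else is named they are given in electronic energy, in the gas phase, at ωB97M-V/def2-TZVP//B3LYP-D3(BJ)/def2-SVP. The step comes with a reaction energy of 11.1 kcal/mol in electronic energy between the minima at the two ends of the path at ωB97M-V/def2-TZVP//B3LYP-D3(BJ)/def2-SVP in the gas phase. The climb to the saddle point is a barrier in electronic energy above the minimum at the reactant end of the path at ωB97M-V/def2-TZVP//B3LYP-D3(BJ)/def2-SVP in the gas phase that comes to 81.1 kcal/mol. The blind forecast of 47.0 kcal/mol for the barrier in electronic energy above the minimum at the reactant end of the path at ωB97M-V/def2-TZVP//B3LYP-D3(BJ)/def2-SVP in the gas phase lies 34.1 kcal/mol under the calculated value.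

Next comes the bond that the formyl carbon leaves. The optimised structures show a C8-C1 distance of 1.49 Å at the reactant end of the path and then a C8-C1 distance of 1.69 Å at the transition state. The forecast of 2.02 Å for C8-C1 is 0.33 Å longer than the calculated value.

What of the bond that the formyl carbon makes at C5? This bond has a C5-C1 distance of 1.54 Å at the product end of the path, and the saddle point holds it at a C5-C1 distance of 1.69 Å at the transition state. The forecast of 2.22 Å for C5-C1 is 0.53 Å longer than the calculated value. C5-C1 at the transition state, 1.69 Å, and C8-C1, 1.69 Å, are about the same.

The third bond is the one that closes the ring. The computed geometry has a C8-C7 distance of 1.71 Å at the transition state, and the ring in the product has a C8-C7 distance of 1.44 Å at the product end of the path.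

How do the carbons at the migrating group's two ends compare in charge? The charges are IAO charges and the bond orders are of Wiberg's kind, in the IAO basis, at B3LYP-D3(BJ)/def2-SVP. The migrating carbon C1 has 0.23 e on C1 at the reactant end of the path and then 0.17 e on C1 at the transition state. The carbon it leaves, C8, has 0.16 e on C8 at the reactant end of the path and then 0.14 e on C8 at the transition state.

Which motion carries the system across the saddle point? The calculation has a single imaginary frequency of 964i cm-1 there. C8-C7 makes up 30% of the stretching of the three forming and breaking bonds in the imaginary mode; C5-C1 makes up 33% of the stretching of the three forming and breaking bonds in the imaginary mode; C8-C1 makes up 36% of the stretching of the three forming and breaking bonds in the imaginary mode.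

The last question is how far each bond has come. The bond order of C8-C7 at the transition state, 0.45, is smaller than that of C5-C1, 0.70. C8-C7 stands at 45% of its change in bond order at the transition state, and C5-C1 stands at 76% of its change in bond order. C8-C1 stands at 33% of its change in bond order. C5-C1 is further along than C8-C1 at the transition state, and along the path C5-C1 changes before C8-C1. The path has a single stage. The three forming and breaking bonds have made 51% of their change in bond order on average at the transition state. The blind forecast that the transition state would be central holds: the transition state is central.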